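`N#CC[C:6]1=[C:4](C(F)(F)F)[CH2:5][C:1](=[O:3])[CH2:9]1`

Take the bonds C5-C1, C9-C1, C5-C4, C6-C9, C4-C6 and C1-O3: which of them have to be made and which broken in `N#CC[C:6]1=[C:4](C(F)(F)F)[CH2:5][C:1](=[O:3])[CH2:9]1>>N#CC[C:6]([C:4](C(F)(F)F)=[CH2:5])=[CH2:9].[C-:1]#[O+:3]`?

The step drawn here, read from left to right, is a cheletropic loss of carbon monoxide from a cyclic ketone to a diene.

Start with the reactant, `N#CC[C:6]1=[C:4](C(F)(F)F)[CH2:5][C:1](=[O:3])[CH2:9]1`: you have a five-membered cyclic ketone with one double bond in the ring. Its carbonyl carbon is C1, with O3 as its oxygen. C1 has two ring neighbours, the methylene carbons C5 and C9, and both C5-C1 and C9-C1 break. What stands on the other side? You get two molecules. One is the open-chain diene `[CH2:9]=[C:6](CC#N)[C:4](=[CH2:5])C(F)(F)F`; the other is carbon monoxide, `[C-:1]#[O+:3]`, with C1 formally negative and O3 formally positive. Which bonds are new? Between atoms that were apart, none: C5-C4 rises to a double bond, C6-C9 rises to a double bond, and C4-C6 drops to a single bond. C1-O3 rises to a triple bond. C5 and C9 are now the two methylene ends of the diene. And what sits at the inner carbons? C4 carries the trifluoromethyl group, and C6 carries the cyanomethyl group.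

The energies are electronic, in the gas phase; by reaction energy is meant the difference between the separate, relaxed molecules of the two sides; the two levels differ in how the energy is computed, not in the structures: the geometries are those of B3LYP-D3(BJ)/def2-SVP.

From B3LYP-D3(BJ)/def2-SVP to ωB97M-V/def2-TZVP this step's reaction energy goes from 31.4 kcal/mol to 25.4 kcal/mol, a shift of -6.0 kcal/mol.

Among the 454 steps counted for this class, the median shift is -4.6 kcal/mol and eight of ten fall between -6.5 kcal/mol and -3.4 kcal/mol; this step, one of those counted, lies inside that span.

For a further step in this class, its reaction energy at B3LYP-D3(BJ)/def2-SVP less 4.6 kcal/mol stands for the one at ωB97M-V/def2-TZVP, with a margin of 1.9 kcal/mol, that span's farthest reach from its median; it is the shift's spread that the margin measures: how near either level comes to the true value is another matter.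

For this step the rule yields 31.4 kcal/mol less 4.6 kcal/mol, that is 26.8 kcal/mol; the calculation at ωB97M-V/def2-TZVP has 25.4 kcal/mol, 1.4 kcal/mol away, inside the margin.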